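The first thought on seeing these structures would be of the sulfonyl group and the pull it should exert on the chain of three nitrogens beside it. The step as drawn, with labels on the reacting atoms, is `CS(=O)(=O)[N:7]=[N+:1]=[N-:8].C=CC[CH:5]=[CH2:9]>>C=CC[C@H:5]1[N:7](S(C)(=O)=O)[N:1]=[N:8][CH2:9]1`. Two bonds form, N7-C5 and N8-C9, and a ring of five atoms closes. As drawn, from left to right, this step is a 1,3-dipolar cycloaddition of an azide to an alkene. Partner A is `CS(=O)(=O)[N:7]=[N+:1]=[N-:8]`, which bears N1, N7 and N8, and partner B is `C=CC[CH:5]=[CH2:9]`, which bears C5 and C9.

Which sites should meet? The forecaster reasoned that the sulfonyl group makes partner A the electrophilic partner. It reasoned that partner B should be the nucleophilic one. The forecaster judged N8 to be the most electrophilic site of partner A. It expected C9 to be the most nucleophilic site of partner B.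

How long should the forming bonds be? The forecaster expected N8-C9 to be the shorter of the two at the transition state. It reasoned that N7-C5 joins the nitrogen bearing the sulfonyl group to the more substituted carbon, so that bond should be the longer one.

How high should the climb be? The forecaster reasoned that the sulfonyl group should lower the barrier. It expected a further cost from freezing the two partners into a tight cyclic arrangement. The forecaster reasoned from these two points toward a free energy barrier counted from the weakly bound complex.

What should the transition state look like? The forecaster reasoned that the reaction should be clearly exergonic. It expected the forming bonds to be still long and only partly made. The forecaster concluded that the transition state should be central.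

The calculation now takes over, and the opening question is the course of the path. The path has a single stage.

How long are the forming bonds at the saddle point? The optimised structure has an N8-C9 distance of 2.09 Å at the transition state. The forecast of 2.10 Å for N8-C9 is 0.01 Å longer than the calculated value and counts as a hit. At C5 the same structure has an N7-C5 distance of 2.23 Å. The forecast of 2.35 Å for N7-C5 is 0.12 Å longer than the calculated value and counts as a hit. N7-C5 at the transition state, 2.23 Å, is longer than N8-C9, 2.09 Å. The ring of the product has an N7-C5 distance of 1.48 Å at the product end of the path and an N8-C9 distance of 1.48 Å.

The next question needs one convention: the bond orders are of Wiberg's kind, in the IAO basis, at B3LYP-D3(BJ)/def2-SVP. How far have the bonds come at the saddle point? Among the forming bonds the calculation has N8-C9 with a bond order of 0.40 at the transition state and N7-C5 with a bond order of 0.27. Inside partner A the structure shows N7-N1 with a bond order of 1.35 and N1-N8 with a bond order of 2.11. The reacting pair of carbons in partner B stands with C5-C9 with a bond order of 1.54. Measured between the two ends of the path, N7-C5 has made 28% of its change in bond order. N8-C9 has made 40% of its change in bond order. The two forming bonds have made 34% of their change in bond order on average. Alongside this comes a synchronicity of 0.83 at the transition state. The blind forecast that the transition state would be central does not hold: this is an early transition state.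

The energies share one convention: unless something else is named, barriers are counted from the complex of the two partners and given in free energy (low modes after Grimme, 1 atm), in the gas phase, at ωB97M-V/def2-TZVP//B3LYP-D3(BJ)/def2-SVP. What do the orbitals offer at the start? Partner B brings the HOMO of partner B at -7.0 eV at B3LYP-D3(BJ)/def2-SVP. Partner A brings the LUMO of partner A at -2.1 eV at B3LYP-D3(BJ)/def2-SVP. The gap from the HOMO of partner B to the LUMO of partner A at B3LYP-D3(BJ)/def2-SVP, 4.9 eV, is smaller than the gap from the HOMO of partner A to the LUMO of partner B at B3LYP-D3(BJ)/def2-SVP, 8.5 eV.

What does it take to bend the partners into shape? The electronic distortion energy of partner B at B3LYP-D3(BJ)/def2-SVP in the gas phase, 7.6 kcal/mol, is smaller than that of partner A, 25.8 kcal/mol. Once distorted, the partners meet with an electronic interaction energy of -24.8 kcal/mol between the two distorted partners at the transition state at B3LYP-D3(BJ)/def2-SVP in the gas phase. The 25.8 kcal/mol of electronic energy to distort partner A, the 7.6 kcal/mol of electronic energy to distort partner B and the electronic interaction energy of -24.8 kcal/mol between them add up to the barrier of 8.6 kcal/mol in electronic energy above the separated molecules at B3LYP-D3(BJ)/def2-SVP in the gas phase.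

What does the whole step come to? The ring-closed end of the path comes with a -20.0 kcal/mol reaction energy between the minima at the two ends of the path, in free energy (low modes after Grimme, 1 atm) at ωB97M-V/def2-TZVP//B3LYP-D3(BJ)/def2-SVP in the gas phase. On the way there, the step has to clear a barrier of 24.5 kcal/mol above the complex of the two partners, in free energy (low modes after Grimme, 1 atm) at ωB97M-V/def2-TZVP//B3LYP-D3(BJ)/def2-SVP in the gas phase. The blind forecast of 25.0 kcal/mol for the barrier in free energy (low modes after Grimme, 1 atm) above the complex of the two partners at ωB97M-V/def2-TZVP//B3LYP-D3(BJ)/def2-SVP in the gas phase lies 0.5 kcal/mol over the calculated value and counts as a hit.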